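`C/[C:5](CC#N)=[S+:8]\[O-:3].COC(=O)[CH:7]=[CH2:9]`

Note to self on this saddle point. The ring to keep in view holds five reacting atoms at the saddle point, C5, S8, O3, C7 and C9, in this step: `C/[C:5](CC#N)=[S+:8]\[O-:3].COC(=O)[CH:7]=[CH2:9]>>COC(=O)[C@@H:7]1[O:3][S:8][C@:5](C)(CC#N)[CH2:9]1`. The step drawn here, read from left to right, is a 1,3-dipolar cycloaddition of a sulfine (a thiocarbonyl oxide) to an alkene.

Reading the structures: on the left, C5 carries a methyl group and a cyanomethyl arm and is double-bonded to S8, which carries O3. The partner has C7 bearing the ester group and C9 as its methylene end. Two bonds form, C5-C9 and O3-C7. C5-S8 drops to a single bond, and so does C9-C7. The product's ring runs O3, S8, C5, C9, C7 and back to O3. The saddle point is endo, with the ester carbonyl group s-cis to the reacting C9-C7 double bond.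

The saddle point and the minima on both sides were optimised at B3LYP-D3(BJ)/def2-SVP, and that level is the geometry's own. Every other level here is a single point on those geometries. Open questions for me: what does each other level do to the barrier, what barrier stands at each level, and what reaction energy goes with each? Barriers are counted from the separated molecules; unless something else is named they are given in electronic energy, in the gas phase, at B3LYP-D3(BJ)/def2-SVP.

Shifts come ahead of the barriers in these notes. To start, the basis set alone changes. Set against B3LYP-D3(BJ)/def2-SVP, B3LYP-D3(BJ)/def2-TZVP//B3LYP-D3(BJ)/def2-SVP raises the barrier, counted from the separated molecules, by 8.4 kcal/mol, both in electronic energy in the gas phase. Next comes a level with a new functional and a new basis set. Set against B3LYP-D3(BJ)/def2-SVP, M06-2X/6-31G(d)//B3LYP-D3(BJ)/def2-SVP raises the barrier, counted from the separated molecules, by 2.7 kcal/mol, both in electronic energy in the gas phase. That same functional now takes the basis set of the opening shift. Set against B3LYP-D3(BJ)/def2-SVP, M06-2X/def2-TZVP//B3LYP-D3(BJ)/def2-SVP raises the barrier, counted from the separated molecules, by 10.7 kcal/mol, both in electronic energy in the gas phase. The last shift uses another functional on that basis set. Set against B3LYP-D3(BJ)/def2-SVP, ωB97M-V/def2-TZVP//B3LYP-D3(BJ)/def2-SVP raises the barrier, counted from the separated molecules, by 10.9 kcal/mol, both in electronic energy in the gas phase.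

Now the barriers themselves, in that same order of levels, with the geometry's own level at the head of the list. Keeping the structures of the saddle point and of the minima on both sides as B3LYP-D3(BJ)/def2-SVP gave them, the barrier in electronic energy above the separated molecules in the gas phase is 7.8 kcal/mol at B3LYP-D3(BJ)/def2-SVP, 16.2 kcal/mol at B3LYP-D3(BJ)/def2-TZVP, 10.5 kcal/mol at M06-2X/6-31G(d), 18.5 kcal/mol at M06-2X/def2-TZVP and 18.6 kcal/mol at ωB97M-V/def2-TZVP.

Now the reaction energies, again in that order. The geometry's own level comes to a reaction energy of -39.9 kcal/mol in electronic energy between the separate, relaxed molecules of the two sides at B3LYP-D3(BJ)/def2-SVP in the gas phase. With the basis set alone changed, the calculation arrives at a reaction energy of -22.9 kcal/mol in electronic energy between the separate, relaxed molecules of the two sides at B3LYP-D3(BJ)/def2-TZVP//B3LYP-D3(BJ)/def2-SVP in the gas phase. The new functional on its opening basis set comes to a reaction energy of -48.7 kcal/mol in electronic energy between the separate, relaxed molecules of the two sides at M06-2X/6-31G(d)//B3LYP-D3(BJ)/def2-SVP in the gas phase. On the other basis set, that functional has a reaction energy of -33.5 kcal/mol in electronic energy between the separate, relaxed molecules of the two sides at M06-2X/def2-TZVP//B3LYP-D3(BJ)/def2-SVP in the gas phase. The last level closes the list with a reaction energy of -33.2 kcal/mol in electronic energy between the separate, relaxed molecules of the two sides at ωB97M-V/def2-TZVP//B3LYP-D3(BJ)/def2-SVP in the gas phase.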